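How do I read this step from its structures, and how high is its barrier?

Start with the groups on the drawn chain, `CO/[CH:1]=[CH:7]/[CH:8]=[CH:6]\[CH:10]=[CH:5]/[CH2:9]C(F)(F)F>>CO[CH2:1]\[CH:7]=[CH:8]/[CH:6]=[CH:10]\[CH:5]=[CH:9]/C(F)(F)F`. On the left of the arrow, C1 carries a methoxy group through its oxygen, along with one hydrogen, and it is doubly bonded to C7. At the other end of the chain stands C9, a methylene carbon: it bears a trifluoromethyl group and two hydrogens, one of them named H9, and it is singly bonded to C5.

The step drawn here, read from left to right, is a [1,7]-sigmatropic hydrogen shift.

Between C1 and C9 stand five carbons, C7, C8, C6, C10 and C5, each with one hydrogen and no other substituent. Along the chain, the three double bonds C1-C7, C8-C6 and C10-C5 alternate with the single bonds C7-C8 and C6-C10.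

Now the changes. The H9-C9 bond breaks and the H9-C1 bond forms. Every bond of the chain from C1 to C9 changes as well: C7-C1 drops to a single bond, C8-C7 rises to a double bond, C6-C8 drops to a single bond, C10-C6 rises to a double bond, C5-C10 drops to a single bond, and C9-C5 rises to a double bond. That makes one bond formed, one broken, and six that change in order. The methoxy group and the trifluoromethyl group keep all their own bonds: neither the oxygen nor any fluorine stands among the atoms of these changes.

What is new in the product, `CO[CH2:1]\[CH:7]=[CH:8]/[CH:6]=[CH:10]\[CH:5]=[CH:9]/C(F)(F)F`, lies at the two ends: C1 is a methylene carbon holding the methoxy group, the former H9 and a second hydrogen, and C9 is an alkene carbon holding the trifluoromethyl group and one hydrogen.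

B3LYP-D3(BJ)/def2-SVP for energies, geometries and harmonic frequencies alike, an ideal gas at 298.15 K and 1 atm; in this class one molecule passes through the saddle point, and barriers count from the reactant at its lowest located minimum. A Gibbs free energy of activation adds to the electronic barrier the changes in zero-point energy, thermal enthalpy and, times minus the temperature, entropy. The barrier goes from 33.5 kcal/mol in electronic energy to 32.6 kcal/mol in free energy: by -0.9 kcal/mol. 333 reactions of the class are counted: their median correction is -0.6 kcal/mol, and four of five run from -1.4 kcal/mol to 0.0 kcal/mol; here it lies inside that range. Among these reactions a correction of -0.6 kcal/mol brought the electronic barrier to the one in free energy, within a margin of 0.8 kcal/mol, in at least four cases in five. What the median correction gives here, 32.9 kcal/mol, misses the computed 32.6 kcal/mol by 0.3 kcal/mol: inside the margin. B3LYP-D3(BJ)/def2-SVP puts this step's electronic barrier too low: on the same geometries ωB97M-V/def2-TZVP gives 41.4 kcal/mol.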